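`C[C:5](C)=[N+:4]=[N-:1].C[C:8](C=O)=[CH2:6]`

Two bonds have to be made: C5-C8 forms and N1-C6 forms, and none is broken outright. The partners are `C[C:5](C)=[N+:4]=[N-:1]`, a diazo compound whose carbon C5 carries two methyl groups and is joined through N4 to the terminal nitrogen N1, and `C[C:8](C=O)=[CH2:6]`, an alkene whose carbon C8 bears a methyl and a formyl group while C6 is a plain methylene end. As drawn, N4 carries the positive and N1 the negative formal charge. The product is `C[C:5]1(C)[N:4]=[N:1][CH2:6][C@@:8]1(C)C=O`. In it C5, N4, N1, C6 and C8 make up a ring of five atoms as drawn, and neither nitrogen carries a formal charge. C5-N4 drops to a single bond, and C8-C6 drops to a single bond. The link between the two nitrogen atoms is drawn double on both sides of the equation. At the transition state the reacting atoms form a ring of five atoms, with the formyl group s-trans to the reacting C8-C6 double bond.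

The structures leave several things open. Where do the two pairs of atoms stand at the reactant end of the path? How high is the climb, and where on the path does its top lie? Does the path run through one stage or through several? What remains to be done near the product end?

To follow bonds that are only partly made, a measure is needed: the bond orders are of Wiberg's kind, in the IAO basis and the charges are IAO charges. The energies need a convention as well: barriers are counted from the complex of the two partners; unless something else is named they are given in electronic energy, in the gas phase, at B3LYP-D3(BJ)/def2-SVP.

The walk starts at the reactant end, where the things to look at are the two gaps that the ring has to close. In the calculation, at 3% of the stretch of the path in which the bonds change the electronic energy at B3LYP-D3(BJ)/def2-SVP in the gas phase is 5.5 kcal/mol above the complex of the two partners, with C5-C8 at 2.85 Å (bond order 0.04), N1-C6 at 2.52 Å (0.09).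

Next comes the question of the top of the path. The computed profile has a 15.0 kcal/mol barrier in electronic energy above the complex of the two partners at B3LYP-D3(BJ)/def2-SVP in the gas phase. A single-point energy on the same geometries yields a 16.0 kcal/mol barrier in electronic energy above the complex of the two partners at ωB97M-V/def2-TZVP//B3LYP-D3(BJ)/def2-SVP in the gas phase. As for its place, the transition state comes at 46% of the stretch of the path in which the bonds change. The calculation adds a verdict on this: judged by how far the bond changes have come, the transition state is early. On the number of stages, the path has a single stage.

How far along the path does each new bond reach the middle of its own change? For the carbon-nitrogen contact, N1-C6 is half changed at 49% of the stretch of the path in which the bonds change. For the carbon-carbon contact, C5-C8 is half changed at 62% of that stretch.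

Beyond the top, the same two distances and their bond orders are again what to look at, now on the product side, where the ring is closing. There at 76% of the stretch of the path in which the bonds change the electronic energy at B3LYP-D3(BJ)/def2-SVP in the gas phase is 2.6 kcal/mol above the complex of the two partners, with C5-C8 at 2.07 Å (bond order 0.62), N1-C6 at 1.64 Å (0.85).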